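`Fc1ccc([C+]([CH:8]=[CH2:1])[CH:4]=[CH2:9])cc1>>Fc1ccc(C2=[CH:4][CH2:9][CH2:1][CH+:8]2)cc1`

`C1CCC([C+]([CH:8]=[CH2:1])[CH:4]=[CH2:9])C1>>C1CCC(C2=[CH:4][CH2:9][CH2:1][CH+:8]2)C1`

The two reactions drawn here belong to one class: read from left to right, each is a 4 pi electrocyclic ring closure of a pentadienyl cation.

The single change between the two structures is the group on the central carbon of the cation: an aromatic ring bearing fluorine in the 4-fluorophenyl member, a saturated carbon ring in the cyclopentyl member. Each reactant holds an open chain of five carbons with the formal positive charge drawn on its central carbon. That carbon carries the group and two vinyl arms: one runs from C8 to the methylene end C1, the other from C4 to the methylene end C9. In both members, C1 and C9 are the chain ends, and the new bond C1-C9 forms between them. No bond breaks as drawn. C1-C8 and C4-C9, each double in the reactant, drop to a single bond. In the product the remaining double bond stands between C4 and the central carbon, and the positive charge is drawn on C8. The changed group sits on the central carbon, which is bonded to C4 and C8 and lies two bonds from C1 and from C9. Each product is a cation with a new five-membered carbon ring, and the group stands on a carbon of its double bond.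

One set of geometries, from B3LYP-D3(BJ)/def2-SVP, serves both levels; no lower barrier is named where the two lie within 1.0 kcal/mol; the zero of both barriers is the reactant at its lowest located minimum; the numbers compared are electronic energies in the gas phase. At B3LYP/def2-SVP one finds a barrier of 15.0 kcal/mol for the 4-fluorophenyl member and of 11.3 kcal/mol for the cyclopentyl member, a gap of 3.7 kcal/mol with the cyclopentyl member as the lower. At B3LYP-D3(BJ)/def2-SVP, the 4-fluorophenyl member has a barrier of 14.9 kcal/mol and the cyclopentyl member one of 11.0 kcal/mol: the two lie 3.9 kcal/mol apart, and the cyclopentyl member has the lower barrier. Set against B3LYP/def2-SVP, B3LYP-D3(BJ)/def2-SVP moves the 4-fluorophenyl member's barrier by -0.1 kcal/mol and the cyclopentyl member's by -0.3 kcal/mol: the gap (the cyclopentyl member's barrier less the 4-fluorophenyl member's) goes from -3.7 kcal/mol to -3.9 kcal/mol and so moves by 0.2 kcal/mol. Across 72 counted pairs of 38 reactions in this class, barriers move by 0.2 kcal/mol in the median, gaps by 0.2 kcal/mol, each taken without its sign; in eight of ten pairs the gap moves by 0.7 kcal/mol at most; where the gap is called at B3LYP/def2-SVP, in 62 pairs, the order holds at B3LYP-D3(BJ)/def2-SVP in 61, turns in none and is too close to call in 1; the class's count takes in this pair too. If a further pair of this class is in question, the estimate of the gap at B3LYP-D3(BJ)/def2-SVP is the gap at B3LYP/def2-SVP, to within 0.7 kcal/mol in eight cases of ten; the barriers themselves move no further in this class: 0.2 kcal/mol in the median against 0.2 kcal/mol; these numbers leave aside how near either level comes to the truth. Here the gap moves by 0.2 kcal/mol, which is within the allowance of 0.7 kcal/mol; the order of the two holds, with the cyclopentyl member the lower at B3LYP/def2-SVP as at B3LYP-D3(BJ)/def2-SVP.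

How often such an estimate holds was counted on some computed cases of the class; for further cases it may hold less often.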